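`CO[C-:1]([CH:4]=[CH2:8])[N+:9]#[C:7]C`

C7-C8, C4-C8 and C1-C4 are the bonds to ask about in `CO[C-:1]([CH:4]=[CH2:8])[N+:9]#[C:7]C>>CO[C:1]1=[CH:4][CH2:8][C:7](C)=[N:9]1`.

As drawn, from left to right, this step is a 1,5-electrocyclisation of a C-vinyl nitrile ylide.

What is made, and what is broken? C7-C8 forms, joining two atoms that have no bond between them in the reactant. The drawing shows no bond broken outright.

What is the reactant? It is an open chain with two formal charges. C1 bears the negative charge, a methoxy group and a vinyl group made of C4 and C8. N9 bears the positive charge and is triple-bonded to C7, which carries a methyl group.

What is the product? It is a neutral five-membered ring of four carbons and one nitrogen, running C1, C4, C8, C7, N9.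

What becomes of the other bonds? C4-C8 drops to a single bond and C1-C4 rises to a double bond. The carbon-nitrogen triple bond of the reactant is a double bond in the ring. C8 is a ring methylene carbon, and C4 has one hydrogen.

The energies are electronic, in the gas phase; both levels are run on one set of geometries, from B3LYP-D3(BJ)/def2-SVP; each reaction energy is taken between the reactant and the product, each at its lowest located minimum.

This step's reaction energy reads -51.4 kcal/mol at M06-2X/def2-TZVP and -54.4 kcal/mol at ωB97M-V/def2-TZVP: a shift of -3.0 kcal/mol.

Over 99 counted steps of this class, the shift has a median of -3.9 kcal/mol, eight of ten from -4.2 kcal/mol to -3.2 kcal/mol; this step, one of those counted, lies over that span.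

Given a further step of the class, the estimate of the reaction energy at ωB97M-V/def2-TZVP is the value at M06-2X/def2-TZVP less 3.9 kcal/mol; 0.7 kcal/mol is the margin, as far as that span reaches from the median; it is the shift's spread that the margin measures: how near either level comes to the true value is another matter.

This step by the rule: -51.4 kcal/mol less 3.9 kcal/mol comes to -55.3 kcal/mol; the calculation at ωB97M-V/def2-TZVP has -54.4 kcal/mol, a gap of 0.9 kcal/mol, outside the margin.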